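Question: for the step `C=[CH:7][C:3](=C)/[N:1]=[CH:8]\C>>C=[CH:7]/[N+:1]([C-:3]=C)=[CH:8]/C`, how high is the barrier at each of three levels of theory, and what does leaving the level of the geometry do to it?

Two bonds carry the step as drawn. C7-N1 forms, and C3-C7 breaks. In the reactant `C=[CH:7][C:3](=C)/[N:1]=[CH:8]\C` the vinyl carbon C7 is bonded to C3, and C3 is bonded to the imine nitrogen N1, which in turn holds a double bond to C8. The vinyl group therefore moves from C3 to its neighbour N1. In the product `C=[C-:3]/[N+:1]([CH:7]=C)=[CH:8]\C` the nitrogen N1 has three carbon neighbours, C3, C7 and C8, and is drawn with a positive formal charge. C3 keeps its terminal methylene group, has given up C7, and is drawn with a negative formal charge. No atom leaves the molecule, and the count of atoms on both sides is the same.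

The saddle point of this shift and the minima on both sides of it were optimised at B3LYP-D3(BJ)/def2-SVP in the gas phase. The other two levels are single points on those same structures.

What remains open is a matter of energy. How high does the saddle point lie above the reactant minimum? By how much does that height differ when the energy is taken at one of the other two levels? As for the convention, what follows is electronic energy at B3LYP-D3(BJ)/def2-SVP in the gas phase wherever nothing else is named, with each barrier counted from the minimum at the reactant end of the path.

The shifts come ahead of the heights, one level at a time. For the first of the single-point levels, set against B3LYP-D3(BJ)/def2-SVP, M06-2X/def2-TZVP//B3LYP-D3(BJ)/def2-SVP raises the barrier, counted from the minimum at the reactant end of the path, by 3.3 kcal/mol, both in electronic energy in the gas phase. For the second of them, set against B3LYP-D3(BJ)/def2-SVP, ωB97M-V/def2-TZVP//B3LYP-D3(BJ)/def2-SVP raises the barrier, counted from the minimum at the reactant end of the path, by 7.2 kcal/mol, both in electronic energy in the gas phase.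

Now the heights themselves, in the same order of levels. In the calculation, the barrier in electronic energy above the minimum at the reactant end of the path in the gas phase, always with the saddle point and the minima on both sides as optimised at B3LYP-D3(BJ)/def2-SVP, comes to 86.0 kcal/mol at B3LYP-D3(BJ)/def2-SVP, 89.3 kcal/mol at M06-2X/def2-TZVP and 93.2 kcal/mol at ωB97M-V/def2-TZVP.

The product with its two formal charges raises a question of its own: where does its minimum lie relative to the reactant minimum? At the level of the geometry the computed answer is a reaction energy in electronic energy between the minima at the two ends of the path at B3LYP-D3(BJ)/def2-SVP in the gas phase that comes to 53.7 kcal/mol. The first single point yields a reaction energy in electronic energy between the minima at the two ends of the path at M06-2X/def2-TZVP//B3LYP-D3(BJ)/def2-SVP in the gas phase that comes to 55.1 kcal/mol. The second single point yields a reaction energy in electronic energy between the minima at the two ends of the path at ωB97M-V/def2-TZVP//B3LYP-D3(BJ)/def2-SVP in the gas phase that comes to 56.5 kcal/mol.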